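I start with the drawing, and the drawing is this step: `C[Si](C)(C)/[C:6]([C:5](Cl)=[CH2:7])=[CH:2]/[CH3:3]>>C[Si](C)(C)/[C:6](=[C:5](\Cl)[CH3:7])[CH:2]=[CH2:3]`. H3 sits on C3, the methyl carbon hanging from C2. C2 is double-bonded to C6. C6 carries the trimethylsilyl group. C6 is also joined to C5, and C5 carries the chlorine. C5 is double-bonded to C7, a methylene end. So the carbon chain runs C3, C2, C6, C5, C7, with H3 at one end and the open methylene at the other. The hydrogen has to pass from C3 to C7. H3-C7 forms. H3-C3 breaks. C3-C2 rises to a double bond. C2-C6 drops to a single bond. C6-C5 rises to a double bond. C5-C7 drops to a single bond. The chlorine stays on C5, and the silyl group stays on C6.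

The step drawn here, read from left to right, is a [1,5]-sigmatropic hydrogen shift.

Now I fix the structures. The saddle point and the minima on both sides were optimised at B3LYP-D3(BJ)/def2-SVP. Every other level here is a single point on those structures. What is still open? How high is the barrier? How large is the reaction energy? How far do these numbers differ from level to level?

Unless the sentence names something else, read every energy as electronic energy at B3LYP-D3(BJ)/def2-SVP in the gas phase and every barrier as measured from the reactant at its lowest located minimum. I begin with the level of the geometry itself. The hydrogen shift has to pass a 34.3 kcal/mol barrier above the reactant at its lowest located minimum, in electronic energy at B3LYP-D3(BJ)/def2-SVP in the gas phase. Between its two ends lies a 0.2 kcal/mol reaction energy between the reactant and the product, each at its lowest located minimum, in electronic energy at B3LYP-D3(BJ)/def2-SVP in the gas phase.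

Now I change the level and leave the structures alone. I take M06-2X/6-311+G(d,p) next. What does the saddle point give there? The step now has a 38.5 kcal/mol barrier above the reactant at its lowest located minimum, in electronic energy at M06-2X/6-311+G(d,p)//B3LYP-D3(BJ)/def2-SVP in the gas phase. Its two ends are separated by a 0.3 kcal/mol reaction energy between the reactant and the product, each at its lowest located minimum, in electronic energy at M06-2X/6-311+G(d,p)//B3LYP-D3(BJ)/def2-SVP in the gas phase. In electronic energy in the gas phase, the change from B3LYP-D3(BJ)/def2-SVP to M06-2X/6-311+G(d,p)//B3LYP-D3(BJ)/def2-SVP raises the barrier, counted from the reactant at its lowest located minimum, by 4.2 kcal/mol.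

I keep that name and swap the basis set, which brings me to M06-2X/def2-TZVP. Here I write down a 38.6 kcal/mol barrier above the reactant at its lowest located minimum, in electronic energy at M06-2X/def2-TZVP//B3LYP-D3(BJ)/def2-SVP in the gas phase. Beside it goes a 0.2 kcal/mol reaction energy between the reactant and the product, each at its lowest located minimum, in electronic energy at M06-2X/def2-TZVP//B3LYP-D3(BJ)/def2-SVP in the gas phase. In electronic energy in the gas phase, the change from B3LYP-D3(BJ)/def2-SVP to M06-2X/def2-TZVP//B3LYP-D3(BJ)/def2-SVP raises the barrier, counted from the reactant at its lowest located minimum, by 4.3 kcal/mol.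

On to the other name, and I open with ωB97X-D/6-311+G(d,p). The same saddle point now carries a 38.6 kcal/mol barrier above the reactant at its lowest located minimum, in electronic energy at ωB97X-D/6-311+G(d,p)//B3LYP-D3(BJ)/def2-SVP in the gas phase. For the two ends I note a 0.8 kcal/mol reaction energy between the reactant and the product, each at its lowest located minimum, in electronic energy at ωB97X-D/6-311+G(d,p)//B3LYP-D3(BJ)/def2-SVP in the gas phase. In electronic energy in the gas phase, the change from B3LYP-D3(BJ)/def2-SVP to ωB97X-D/6-311+G(d,p)//B3LYP-D3(BJ)/def2-SVP raises the barrier, counted from the reactant at its lowest located minimum, by 4.3 kcal/mol.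

The remaining level is ωB97X-D/def2-SVP. The step has a 37.0 kcal/mol barrier above the reactant at its lowest located minimum, in electronic energy at ωB97X-D/def2-SVP//B3LYP-D3(BJ)/def2-SVP in the gas phase. Its ends stand apart by a 0.4 kcal/mol reaction energy between the reactant and the product, each at its lowest located minimum, in electronic energy at ωB97X-D/def2-SVP//B3LYP-D3(BJ)/def2-SVP in the gas phase. In electronic energy in the gas phase, the change from B3LYP-D3(BJ)/def2-SVP to ωB97X-D/def2-SVP//B3LYP-D3(BJ)/def2-SVP raises the barrier, counted from the reactant at its lowest located minimum, by 2.7 kcal/mol.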